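What barrier and what reaction energy does each level of theory give for the step `CC/[CH:6]=[CH:4]/[CH:5]=[CH2:2].FC(F)[CH:1]=[O:7]>>CC[C@H:6]1[CH:4]=[CH:5][CH2:2][O:7][C@H:1]1C(F)F`, when all the levels use the same optimised structures?

Two bonds have to be made: C6-C1, between one end of the diene and the carbonyl carbon, and C2-O7, between the other end of the diene and the carbonyl oxygen. None has to break outright. In the same step C1-O7 drops to a single bond, C6-C4 drops to a single bond, C5-C2 drops to a single bond, and C4-C5 rises to a double bond. The ethyl group stays on C6 and the difluoromethyl group stays on C1, and the product carries a ring of six atoms: C1, C6, C4, C5, C2 and O7.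

As drawn, from left to right, this step is a hetero-Diels-Alder reaction of a diene with a heterodienophile.

The saddle point and the minima on both sides were optimised at B3LYP-D3(BJ)/def2-SVP in gas phase, and every other level here is a single point on those structures. At the saddle point the reacting atoms form a ring of six atoms, and its shape is endo. How high is the barrier at the geometry's own level, how large is the reaction energy, and what do the other levels give on the same structures?

Energies are given in electronic energy at B3LYP-D3(BJ)/def2-SVP in the gas phase and a barrier is counted from the separated molecules, unless something else is named. The calculation gives a barrier that comes to 13.4 kcal/mol above the separated molecules, in electronic energy at B3LYP-D3(BJ)/def2-SVP in the gas phase. For the whole step, the optimised structures yield a reaction energy that comes to -31.7 kcal/mol between the separate, relaxed molecules of the two sides, in electronic energy at B3LYP-D3(BJ)/def2-SVP in the gas phase.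

What does M06-2X/6-31G(d) give on these structures? Its single points yield a barrier that comes to 15.0 kcal/mol above the separated molecules, in electronic energy at M06-2X/6-31G(d)//B3LYP-D3(BJ)/def2-SVP in the gas phase. From B3LYP-D3(BJ)/def2-SVP to M06-2X/6-31G(d)//B3LYP-D3(BJ)/def2-SVP the barrier, counted from the separated molecules, rises by 1.6 kcal/mol; both barriers are in electronic energy in the gas phase. For the whole step, the computed value is a reaction energy that comes to -39.3 kcal/mol between the separate, relaxed molecules of the two sides, in electronic energy at M06-2X/6-31G(d)//B3LYP-D3(BJ)/def2-SVP in the gas phase.

Now to ωB97M-V/def2-TZVP: what are its values on the same structures? Its single points yield a barrier that comes to 20.2 kcal/mol above the separated molecules, in electronic energy at ωB97M-V/def2-TZVP//B3LYP-D3(BJ)/def2-SVP in the gas phase. From B3LYP-D3(BJ)/def2-SVP to ωB97M-V/def2-TZVP//B3LYP-D3(BJ)/def2-SVP the barrier, counted from the separated molecules, rises by 6.8 kcal/mol; both barriers are in electronic energy in the gas phase. For the whole step, the computed value is a reaction energy that comes to -32.1 kcal/mol between the separate, relaxed molecules of the two sides, in electronic energy at ωB97M-V/def2-TZVP//B3LYP-D3(BJ)/def2-SVP in the gas phase.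

The last single points on those structures yield a barrier that comes to 22.1 kcal/mol above the separated molecules, in electronic energy at ωB97X-D/def2-TZVP//B3LYP-D3(BJ)/def2-SVP in the gas phase. From B3LYP-D3(BJ)/def2-SVP to ωB97X-D/def2-TZVP//B3LYP-D3(BJ)/def2-SVP the barrier, counted from the separated molecules, rises by 8.7 kcal/mol; both barriers are in electronic energy in the gas phase. For the whole step, the computed value is a reaction energy that comes to -30.0 kcal/mol between the separate, relaxed molecules of the two sides, in electronic energy at ωB97X-D/def2-TZVP//B3LYP-D3(BJ)/def2-SVP in the gas phase.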